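`CC(C)[C:8]#[N+:7][O-:5].C[C:9](F)=[CH2:1]>>CC(C)[C:8]1=[N:7][O:5][CH2:1][C@:9]1(C)F`

`Fc1ccc([C:8]#[N+:7][O-:5])cc1.C[C:9](F)=[CH2:1]>>C[C@:9]1(F)[C:8](c2ccc(F)cc2)=[N:7][O:5][CH2:1]1`

The pair shown is made of two reactions of a single class: each time, from left to right as drawn, a 1,3-dipolar cycloaddition of a nitrile oxide to an alkene.

The isopropyl member and the 4-fluorophenyl member have the same alkene on the left-hand side: C9 and C1 are joined by a double bond, C9 bears a fluorine atom and a methyl group, and C1 is a terminal methylene carbon. Its partner on that side is in each case a nitrile oxide, with C8 triply bonded to N7 and N7 bonded to O5; N7 carries a formal positive charge and O5 a formal negative charge. The right-hand side of each reaction holds one molecule, a five-membered ring of C8, N7, O5, C1 and C9. Two bonds are new there: C8-C9 and O5-C1. C9-C1 drops to a single bond, C8-N7 is drawn as a double bond in place of a triple bond, and the two formal charges are gone. The one group changed is the substituent on C8, an isopropyl group in the isopropyl member and a 4-fluorophenyl group in the 4-fluorophenyl member. On both sides of each reaction this group is bonded directly to C8, an atom whose bonds change. The fluorine atom of the 4-fluorophenyl group stands further off, at the ring position opposite the carbon bonded to C8.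

Lower means further towards the negative; at 1.0 kcal/mol or less apart, two reaction energies are too close to call; structures are not part of the comparison: reactants and products are those of B3LYP-D3(BJ)/def2-SVP, and so are the harmonic frequencies; right-hand side less left-hand side, taken between the separate, relaxed molecules of the two sides: that is either member's reaction energy; only the kind of energy changes; level and medium stay B3LYP-D3(BJ)/def2-SVP and the gas phase; free energy is meant at 298.15 K, with each molecule as an ideal gas at 1 atm; where two molecules become one, the free motion of two is traded for vibration in one, and the entropy so lost puts the reaction energy in free energy above the electronic one.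

Taken in electronic energy, the reaction energy is -39.3 kcal/mol in the isopropyl member's case and -40.3 kcal/mol in the 4-fluorophenyl member's, 1.0 kcal/mol from each other: no lower member is named.

In free energy, -21.5 kcal/mol is computed as the reaction energy of the isopropyl member, -23.8 kcal/mol as that of the 4-fluorophenyl member; the two differ by 2.3 kcal/mol, with the 4-fluorophenyl member the lower.

The difference, the 4-fluorophenyl member's reaction energy less the isopropyl member's, is itself a reaction energy: that of a formal exchange, the 4-fluorophenyl member's reaction run forwards and the isopropyl member's run backwards.

As the kind of energy changes, the isopropyl member's reaction energy shifts by +17.8 kcal/mol, the 4-fluorophenyl member's by +16.5 kcal/mol; the difference between the two changes by 1.3 kcal/mol, from -1.0 kcal/mol to -2.3 kcal/mol.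

In this class, where 865 pairs of 961 reactions are counted, one reaction energy shifts by 17.2 kcal/mol and a pair's difference by 0.5 kcal/mol (median sizes); in eight pairs out of ten the difference changes by 1.0 kcal/mol at most; a lower member is named in electronic energy in 624 pairs; in free energy that member stays lower in 553, gives way in none, and the call is too close in 71; this pair is one of the pairs counted for the class.

For one more pair from the class, no correction is applied: the difference in electronic energy is taken over in free energy, and eight times out of ten that misses by 1.0 kcal/mol or less; the ranking is kept in 553 of 624 ranked pairs; for a single reaction energy the median shift is 17.2 kcal/mol: at least twice a difference's 0.5 kcal/mol; the 1.0 kcal/mol reflects how the differences scatter, not how accurate the harmonic treatment is.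

Held against that rule, this pair's difference changes by 1.3 kcal/mol, outside the rule's 1.0 kcal/mol; the call is too close in electronic energy; in free energy the lower reaction energy belongs to the 4-fluorophenyl member.

How often such an estimate holds was counted on some computed cases of the class; for further cases it may hold less often.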